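`C[C@@H]1C[CH2:2][N:3]([C:6]([CH2:1][CH2:4]Sc2nc3c(ccc(c3)Cl)o2)=[O:7])[CH2:5]1`

Around the bond C6-N3 the neighbours are these: on the carbon side sit the carbonyl oxygen O7 and the methylene C1, and on the nitrogen side sit the ring methylenes C2 and C5. The whole molecule: `C[C@@H]1C[CH2:2][N:3]([C:6]([CH2:1][CH2:4]Sc2nc3c(ccc(c3)Cl)o2)=[O:7])[CH2:5]1`.

What happens here is a turn around the bond from carbon to nitrogen in a tertiary amide.

Reading outward from there, N3 belongs to a pyrrolidine ring with a methyl group on the ring carbon bonded to C5, while the path from C2 to that same carbon runs through one further methylene. On the acyl side, C1 is bonded to C4, C4 to a sulfur, and the sulfur to the carbon lying between the nitrogen and the oxygen of a benzoxazole, whose benzene ring carries a chlorine.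

Both geometries and energies rest on OrbMol v2 (a neural network potential).

Some questions before I read any shape. Which ring methylene faces O7 at each end of the turn? Does the bond C6-N3 stretch on the way up? Does N3 stay trigonal, or does it pucker into a pyramid? Which way do C2 and C5 point when the turn is half done? Does the carbonyl bond feel any of this? Does the chain on C1 sit still while the ring swings? How tall is the climb, and do the two end forms differ in energy?

At the outset C2 stands on the side of O7, and at the finish C5 does. The torsion angle O7-C6-N3-C2 moves from about 0° through 56° at the top to about 170°. The torsion angle O7-C6-N3-C5 moves from about -175° at the outset to -60° at the top and to about 0° at the finish. At the top C2 and C5 straddle the carbonyl plane and lean toward O7.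

Now the bond itself. C6-N3 reads 1.44 Å at the top, against 1.35 Å at the outset and 1.35 Å at the finish. The total of the bond angles around N3 moves from 360° through about 330° at the top to 360°.

Just one of the two ways over the top was computed.

C6-O7 is 1.22 Å at the outset, 1.20 Å at the top and 1.22 Å at the finish.

OrbMol v2 imitates ωB97M-V/def2-TZVPD.

Then the tail. C6-C1 turns as well on the way: the torsion N3-C6-C1-C4 goes from about 165° through 175° at the top to about 125°.

Now the energies.

Numbers mean gas-phase electronic energy, measured from the starting form.

The turn costs an 18.1 kcal/mol barrier.

A single starting conformer lies behind the barrier.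

End minus start is 0.3 kcal/mol, too little to call one the lower.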